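How much of the new ring is already in place when this step crosses its transition state?

The step is drawn as `[CH2:9]=[N+:8]=[N-:1].Fc1ccc([C:4](c2ccccc2)=[S:5])cc1>>Fc1ccc([C@:4]2(c3ccccc3)[N:1]=[N:8][CH2:9][S:5]2)cc1`. As drawn, from left to right, this step is a 1,3-dipolar cycloaddition of a diazo compound to a thiocarbonyl group. The other way round in which these two partners could join is not computed here, so this calculation says nothing on which way round is preferred.

Which atoms does each molecule bring? Partner A is `[CH2:9]=[N+:8]=[N-:1]`, which bears N1, N8 and C9, and partner B is `Fc1ccc([C:4](=[S:5])c2ccccc2)cc1`, which bears C4 and S5.

Which bonds have to change? In the product, C9 is bonded to S5 and N1 to C4, and these two new bonds close a ring of five atoms: C4, N1, N8, C9 and S5. On the way, S5-C4 drops to a single bond, and C9-N8 drops to a single bond as well.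

What sits on the reacting atoms? C4 carries a phenyl ring and a fluorine-bearing phenyl ring, while C9 carries two hydrogens. N1 and N8 carry no substituent. Three things are still open: the length of each new bond at the saddle point, the progress of each, and the height of the climb.

Which pairing of filled and empty frontier orbitals has the narrower gap? The gap from the HOMO of partner B to the LUMO of partner A at B3LYP-D3(BJ)/def2-SVP, 4.5 eV, is larger than the gap from the HOMO of partner A to the LUMO of partner B at B3LYP-D3(BJ)/def2-SVP, 3.5 eV.

How long are the new bonds at the saddle point? The optimised structure has 2.36 Å for C9-S5 and 2.35 Å for N1-C4 at the transition state, along with a single imaginary frequency of 351i cm-1. In the product, the path ends with C9-S5 at 1.83 Å at the product end of the path and N1-C4 at 1.51 Å. As for the motion across the top, of the stretching of the two forming bonds in the imaginary mode, C9-S5 makes up 60%, and of the stretching of the two forming bonds in the imaginary mode, N1-C4 makes up 40%.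

How much bonding do those distances carry? The bond orders are of Wiberg's kind, in the IAO basis and the charges are IAO charges, at B3LYP-D3(BJ)/def2-SVP. The bond order of C9-S5 at the transition state, 0.40, is larger than that of N1-C4, 0.26. C9-S5 has made 40% of its change in bond order at the transition state, and N1-C4 has made 28% of its change in bond order. Of the bonds that the partners bring with them, the structure shows S5-C4 with a bond order of 1.45, C9-N8 with a bond order of 1.30 and N8-N1 with a bond order of 2.30.

Where, then, does this point lie between the two ends of the path? On average the two forming bonds stand at 34% of their change in bond order. This is an early transition state, and the path has a single stage.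

How high is the climb? The level is ωB97M-V/def2-TZVP//B3LYP-D3(BJ)/def2-SVP in the gas phase and the energies are given in electronic energy, unless something else is named; a barrier is counted from the separated molecules. The calculation gives a 5.7 kcal/mol barrier in electronic energy above the separated molecules at ωB97M-V/def2-TZVP//B3LYP-D3(BJ)/def2-SVP in the gas phase.

Does a continuum of the polar medium acetonitrile change the picture? Going from the gas phase to the SMD (solvation model based on density) continuum model of acetonitrile at B3LYP-D3(BJ)/def2-SVP, in electronic energy, moves the barrier, counted from the separated molecules, by 1.0 kcal/mol, which counts as about the same.

Where does the step end? The ring closes with a reaction energy of -30.1 kcal/mol in electronic energy between the separate, relaxed molecules of the two sides at ωB97M-V/def2-TZVP//B3LYP-D3(BJ)/def2-SVP in the gas phase.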